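What happens, bond by bond and at what energy cost, along the step `CCOc1ccc([C:10]2=[CH:3][C:4](=[O:1])[C:9](=[O:8])[O:5]2)cc1>>CCOc1ccc([C:10]([CH:3]=[C:4]=[O:1])=[O:5])cc1.[C-:9]#[O+:8]`?

The reactant holds a five-membered ring with two adjacent carbonyl groups. C9 carries O8 and C4 carries O1, each as a carbonyl oxygen. O5 joins C9 to C10 in the ring. C10 also bears the benzene ring with its ethoxy group, and it is double-bonded to C3, which bears the one hydrogen of the ring.

The step drawn here, read from left to right, is a loss of carbon monoxide from a furan-2,3-dione to an alpha-oxoketene.

Two bonds break, O5-C9 and C9-C4, and both belong to C9, which leaves with O8 as carbon monoxide. In the drawn product O5-C10 rises to a double bond, C4-C3 rises to a double bond, C9-O8 rises to a triple bond and C3-C10 drops to a single bond.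

From these structures one would expect the two bonds to C9 to differ. The forecaster reasoned that a link between two adjacent carbonyl carbons would be weak. The forecaster argued that the ester-type bond O5-C9 would be the stronger one. The forecaster expected C9-C4 to stretch and break first and O5-C9 to break in a later phase. The forecaster concluded that the path would run in two stages around a single saddle point. The forecaster judged that this saddle point would sit roughly midway. The forecaster reasoned that conjugation in the ketene would keep the barrier down, while forcing the ring open should cost energy.

Now the path itself. For all that comes, energies are given in electronic energy at B3LYP-D3(BJ)/def2-SVP in the gas phase, unless something else is named, and a barrier is counted from the minimum at the reactant end of the path. Here the bond orders are of Wiberg's kind, in the IAO basis.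

The two bonds to watch are O5-C9 and C9-C4: at 3% of the stretch of the path in which the bonds change the electronic energy at B3LYP-D3(BJ)/def2-SVP in the gas phase is 6.7 kcal/mol above the minimum at the reactant end of the path, with O5-C9 at 1.50 Å (bond order 0.86), C9-C4 at 1.63 Å (0.83).

In which order do these two bonds change? The blind forecast that C9-C4 would change before O5-C9 along the path does not hold: along the path C9-C4 lags behind O5-C9. O5-C9 is half changed at 27% of the stretch of the path in which the bonds change, and C9-C4 is half changed at 42% of that stretch.

In how many stages do the bonds change? The blind forecast that the path would run in two stages does not hold: along the path the bonds change in one stage.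

Where does the transition state lie? The transition state lies at 49% of the stretch of the path in which the bonds change. The blind forecast that the transition state would be central does not hold: judged by how far the bond changes have come at the transition state, 68% on average (under 40% early, over 60% late), the transition state is late; the per cent of the stretch says where it lies on the way, which is another measure.

How high is the saddle point? The calculation gives a 28.5 kcal/mol barrier in electronic energy above the minimum at the reactant end of the path at ωB97M-V/def2-TZVP//B3LYP-D3(BJ)/def2-SVP in the gas phase. The climb along the path comes out as a 29.1 kcal/mol barrier in electronic energy above the minimum at the reactant end of the path at B3LYP-D3(BJ)/def2-SVP in the gas phase. The blind forecast of 30.0 kcal/mol for the barrier in electronic energy above the minimum at the reactant end of the path at B3LYP-D3(BJ)/def2-SVP in the gas phase was 0.9 kcal/mol too high, which counts as a hit.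

The atoms to look at again are O5, C9 and C4: at 76% of the stretch of the path in which the bonds change the electronic energy at B3LYP-D3(BJ)/def2-SVP in the gas phase is 26.6 kcal/mol above the minimum at the reactant end of the path, with O5-C9 at 2.31 Å (bond order 0.12), C9-C4 at 2.45 Å (0.11).

At 76% of that stretch the path is not yet at its end: the energy there lies 6.5 kcal/mol above the minimum at the product end of the path. The calculation finds a reaction energy of 20.1 kcal/mol in electronic energy between the minima at the two ends of the path at B3LYP-D3(BJ)/def2-SVP in the gas phase. On the same geometries the more reliable ωB97M-V/def2-TZVP gives this step a reaction energy of +13.0 kcal/mol.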